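Let us start with what the forecaster has on the board and what is hidden from it. It has the two drawings, `N[C:4](=O)[N+:1]([O-:5])=[C:6](N)N` and `N[C:4](=O)[O:5][N:1]=[C:6](N)N`, the list of the bonds that change, the method and the medium. It has no energy, no distance and no picture of the saddle point.

We read the drawings ourselves. In the starting structure N1 carries a formal positive charge and three neighbours: the carbonyl carbon C4, the oxide oxygen O5 with its formal negative charge, and C6, which bears two amino groups. C4 carries an amino group of its own and the carbonyl oxygen. In the product the formal charges are gone. C4-N1 breaks and C4-O5 forms, while N1 and O5 remain bonded to each other on both sides of the arrow. The carbamoyl carbon moves from one atom to that atom's direct neighbour.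

Now the forecast. The forecaster pictured C4 bridging N1 and O5 at the saddle point. It reasoned that the oxide oxygen would attack the adjacent carbonyl carbon readily, and that the amino groups on C6 should help N1 let go of C4. It expected the amino group on C4 to steady any positive character on the migrating carbon. Against that, the forecaster argued that the tight bridged arrangement and the loss of conjugation at the carbonyl group would cost energy, so it expected a barrier that these helpful groups could not remove. On geometry, the forecaster thought a swing between two adjacent atoms should give a compact saddle point. It expected both partial bonds to be stretched clearly beyond ordinary single bonds, with the forming bond the slightly longer of the two. The forecaster concluded that two nearly equal partial bonds would make the transition state central.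

We turn to the calculation, geometry to begin with. As for the course of the path, the path runs in one stage. The bond to nitrogen starts as C4-N1 measuring 1.43 Å at the reactant end of the path. At the top of the path we find C4-N1 measuring 1.57 Å at the transition state. The forecast of 1.88 Å for C4-N1 came out 0.31 Å too long. The partner bond to oxygen appears there as C4-O5 measuring 1.67 Å. For this distance, the forecast of 1.92 Å for C4-O5 came out 0.25 Å too long. The same bond ends as C4-O5 measuring 1.37 Å at the product end of the path.

How far have the bonds come by then? We need a convention here: the bond orders are of Wiberg's kind, in the IAO basis and the charges are IAO charges, at B3LYP-D3(BJ)/def2-SVP. The optimised saddle point has C4-O5 with a bond order of 0.48 at the transition state and C4-N1 with a bond order of 0.63. Expressed as progress, C4-O5 has made 45% of its change in bond order, and C4-N1 has made 36% of its change in bond order. The third bond on our list shows up as C6-N1 with a bond order of 1.30. In summary, on average the two forming and breaking bonds stand at 41% of their change in bond order. On the position along the path, the blind forecast that the transition state would be central holds: the transition state is central.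

The charges come next, each atom at both places. The oxygen begins as O5 with a charge of -0.64 e at the reactant end of the path and is found as O5 with a charge of -0.49 e at the transition state. The nitrogen goes from N1 with a charge of 0.06 e at the reactant end of the path to N1 with a charge of -0.16 e at the transition state. The migrating carbon goes from C4 with a charge of 0.48 e at the reactant end of the path to C4 with a charge of 0.56 e at the transition state.

That leaves the energies, and again a convention belongs in front: barriers are counted from the minimum at the reactant end of the path; unless something else is named they are given in electronic energy, in the gas phase, at ωB97M-V/def2-TZVP//B3LYP-D3(BJ)/def2-SVP. Across the whole step the calculation finds a reaction energy of -3.5 kcal/mol in electronic energy between the minima at the two ends of the path at ωB97M-V/def2-TZVP//B3LYP-D3(BJ)/def2-SVP in the gas phase. The climb to the saddle point comes out as a barrier of 38.7 kcal/mol in electronic energy above the minimum at the reactant end of the path at ωB97M-V/def2-TZVP//B3LYP-D3(BJ)/def2-SVP in the gas phase. Set against that number, the blind forecast of 27.0 kcal/mol for the barrier in electronic energy above the minimum at the reactant end of the path at ωB97M-V/def2-TZVP//B3LYP-D3(BJ)/def2-SVP in the gas phase came out 11.7 kcal/mol too low.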